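Exam question: for the step `C[C:7](=C\[O-])/[N+:5](=[CH:1]/N)[CH3:3]>>C/[C:7](C=O)=[N:5]\[CH:1](N)[CH3:3]`, what happens to the bonds, how high is the barrier, and what does the transition state look like?

The forecaster could see the structures, the bonds that change, the level, the medium and what was asked; it could see no number of the calculation. The drawing offers the following. In the reactant `C[C:7](=C\[O-])/[N+:5]([CH3:3])=[CH:1]/N`, N5 is bonded to three carbons: the methyl carbon C3, C1 and C7. N5 carries the formal positive charge and stands in a double bond to C1, which also bears an amino group. C7 bears a second methyl group and a double bond to a carbon that carries the negatively charged oxygen. In the product `C/[C:7](C=O)=[N:5]\[CH:1]([CH3:3])N`, C3 is bonded to C1, which keeps its amino group, and the oxygen belongs to a formyl group on C7. Two atoms of the reactant carry formal charges, and none of the product does. Both sides hold the same atoms, so the step is a rearrangement within one molecule. C1-C3 forms and C3-N5 breaks, while C7-N5 and the carbon-oxygen bond rise to double bonds, and C1-N5 and the bond from C7 to the oxygen-bearing carbon drop to single bonds.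

The forecaster pictured a three-centre migration with the methyl carbon partly bonded to both C1 and N5. The forecaster assumed that the pair of electrons holding C3 to N5 would travel with the methyl group. The forecaster reasoned that a methyl group would migrate poorly because it offered no pi system or lone pair to the bridge. It argued that the amino group on C1 would make C1 less electrophilic. The forecaster thought that the push of the enolate oxygen toward N5 would count only once C3-N5 had stretched. The forecaster judged that these handicaps would set the height of the barrier. It assumed that the methyl group would stand about midway in its slide at the transition state. It guessed a stretched C3-N5 and a C1-C3 still somewhat longer. The forecaster concluded that the transition state would be central because the old bond would already be stretched and the new one about as far along.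

Now the calculation, and the energy comes first. Barriers are counted from the minimum at the reactant end of the path; unless something else is named they are given in electronic energy, in the gas phase, at ωB97M-V/def2-TZVP//B3LYP-D3(BJ)/def2-SVP. The path runs in one stage. Overall the step has a -29.1 kcal/mol reaction energy in electronic energy between the minima at the two ends of the path at ωB97M-V/def2-TZVP//B3LYP-D3(BJ)/def2-SVP in the gas phase. For the climb to the saddle point, with the saddle point and the minima on both sides kept as optimised at B3LYP-D3(BJ)/def2-SVP, the barrier in electronic energy above the minimum at the reactant end of the path in the gas phase comes to 47.9 kcal/mol at B3LYP-D3(BJ)/def2-SVP, 47.0 kcal/mol at M06-2X/def2-TZVP and 45.4 kcal/mol at ωB97M-V/def2-TZVP. The blind forecast of 38.0 kcal/mol for the barrier in electronic energy above the minimum at the reactant end of the path at ωB97M-V/def2-TZVP//B3LYP-D3(BJ)/def2-SVP in the gas phase came out 7.4 kcal/mol too low.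

The geometry of the shift comes next, starting with the new bond. The path ends with C1-C3 measuring 1.54 Å at the product end of the path, and the saddle point has C1-C3 measuring 2.16 Å at the transition state. The forecast of 2.15 Å for C1-C3 came out 0.01 Å too short, which counts as a hit. The old bond starts with C3-N5 measuring 1.47 Å at the reactant end of the path, and the optimised saddle point has C3-N5 measuring 1.84 Å at the transition state. The forecast of 1.98 Å for C3-N5 came out 0.14 Å too long, which counts as a hit.

Next come the bonds and atoms at the saddle point; charges are IAO charges and bond orders are Wiberg bond orders in the IAO basis, at B3LYP-D3(BJ)/def2-SVP. The two bonds being made and broken carry a C1-C3 bond order of 0.29 at the transition state and a C3-N5 bond order of 0.52. The two remaining bonds on the nitrogen show a C7-N5 bond order of 1.29 and a C1-N5 bond order of 1.23.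

The charges on the three atoms of the shift come in pairs. N5 shows a charge of 0.02 e on N5 at the reactant end of the path and a charge of -0.19 e on N5 at the transition state. For the terminus C1 the pair is a charge of -0.01 e on C1 at the reactant end of the path and a charge of 0.15 e on C1 at the transition state. The migrating carbon C3 has a charge of -0.29 e on C3 at the reactant end of the path and a charge of -0.31 e on C3 at the transition state.

On the progress of the shift, C1-C3 has made 30% of its change in bond order, and C3-N5 has made 47% of its change in bond order. On average the two forming and breaking bonds stand at 38% of their change in bond order. That leaves the look of the transition state. The blind forecast that the transition state would be central does not hold: this is an early transition state.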